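I start with the drawn structures. The first molecule, `CC(=O)[C:3]#[N+:1][O-:8]`, carries an acetyl group on C3, and its chain runs on through N1 to O8, with a positive formal charge on N1 and a negative one on O8. The second molecule, `C[C:6]#[C:9]C=O`, has a methyl group on C6 and a formyl group on C9. In the product `CC(=O)[c:3]1[n:1][o:8][c:9](C=O)[c:6]1C` the bond C3-C6 forms and the bond O8-C9 forms. That closes a ring, and no bond breaks outright. I commit to a single ring closure.

How high is the climb? The forecaster reasoned that both partners carry carbonyl groups and that their electronic matching would therefore be weak. It reasoned that the methyl group beside the new carbon-carbon bond would add some hindrance. It also thought an alkyne substituted at both ends should react slowly. The barrier was therefore expected near the plain value for this kind of ring closure, perhaps slightly raised. For the reaction energy, the forecaster argued that trading pi bonds for two sigma bonds and a stabilised ring should release much energy.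

Now I need a convention: unless something else is named, an energy here is an electronic energy at ωB97M-V/def2-TZVP on geometries from B3LYP-D3(BJ)/def2-SVP in the gas phase, and a barrier is counted from the separated molecules. On that footing the saddle point stands at a barrier of 13.0 kcal/mol in electronic energy above the separated molecules at ωB97M-V/def2-TZVP//B3LYP-D3(BJ)/def2-SVP in the gas phase. As to the climb, the blind forecast of 14.0 kcal/mol for the barrier in electronic energy above the separated molecules at ωB97M-V/def2-TZVP//B3LYP-D3(BJ)/def2-SVP in the gas phase was 1.0 kcal/mol too high, which counts as a hit. The blind forecast of -70.0 kcal/mol for the reaction energy in electronic energy between the separate, relaxed molecules of the two sides at ωB97M-V/def2-TZVP//B3LYP-D3(BJ)/def2-SVP in the gas phase was 17.6 kcal/mol too high.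

Next I walk through the kinds of energy. Zero-point energy is the vibrational energy that a molecule keeps even in its lowest state. For that correction, going from electronic energy to electronic energy with zero-point energy at B3LYP-D3(BJ)/def2-SVP in the gas phase moves the barrier, counted from the separated molecules, by 1.0 kcal/mol, which counts as about the same. For the next kind, going from electronic energy to enthalpy at B3LYP-D3(BJ)/def2-SVP in the gas phase moves the barrier, counted from the separated molecules, by 0.4 kcal/mol, which counts as about the same. Then comes the free energy: going from electronic energy to free energy (harmonic, 1 atm) at B3LYP-D3(BJ)/def2-SVP in the gas phase raises the barrier, counted from the separated molecules, by 14.1 kcal/mol. With the low modes treated differently, I get a barrier of 27.3 kcal/mol in free energy (low modes after Grimme, 1 atm) above the separated molecules at ωB97M-V/def2-TZVP//B3LYP-D3(BJ)/def2-SVP in the gas phase. With the other standard state, the calculation gives a barrier of 25.2 kcal/mol in free energy (harmonic, 1 M) above the separated molecules at ωB97M-V/def2-TZVP//B3LYP-D3(BJ)/def2-SVP in the gas phase.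

I keep the geometries and change the level: on the geometries optimised at B3LYP-D3(BJ)/def2-SVP, the saddle point's and those of the minima on both sides, the barrier in electronic energy above the separated molecules in the gas phase comes to 8.1 kcal/mol at B3LYP-D3(BJ)/def2-SVP, 10.6 kcal/mol at B3LYP-D3(BJ)/def2-TZVP, 13.9 kcal/mol at ωB97X-D/6-311+G(d,p) and 13.0 kcal/mol at ωB97M-V/def2-TZVP. Solvent comes at the end. For toluene, going from the gas phase to the SMD (solvation model based on density) continuum model of toluene at B3LYP-D3(BJ)/def2-SVP, in electronic energy, raises the barrier, counted from the separated molecules, by 2.2 kcal/mol. For acetonitrile, going from the gas phase to the SMD (solvation model based on density) continuum model of acetonitrile at B3LYP-D3(BJ)/def2-SVP, in electronic energy, raises the barrier, counted from the separated molecules, by 2.5 kcal/mol.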